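In `CC[C:2]#[N+:1][N-:5]C.FC(F)(F)[C:8]#[CH:7]>>CC[c:2]1[n:1][n:5](C)[cH:7][c:8]1C(F)(F)F` no bond has to be broken outright. Two bonds have to be made: C2-C8 and N5-C7 form. C2-N1 and C8-C7 lose bond order.

Start with the left-hand partner, a nitrile imine. Its chain reads ethyl group, C2, N1, N5, methyl group. C2 is tied to N1 by a triple bond, N1 bears the formal plus charge and N5 the formal minus charge. The two ends of the three-atom chain are C2 and N5, and those are the atoms that take on new neighbours.

The other partner is a terminal alkyne. C7 is the end carbon and carries the hydrogen. C8 is the inner carbon and carries the trifluoromethyl group. The triple bond between them is C8-C7.

Now read the product. It holds a five-membered ring of three carbons and two nitrogens. Going round, the ring reads C2, N1, N5, C7, C8. C2 still holds its ethyl group and is joined to C8, which still holds the trifluoromethyl group. N5 still holds its methyl group and is joined to C7, which still holds its hydrogen. The ethyl and trifluoromethyl groups therefore end up on neighbouring ring carbons, and the ring hydrogen stands on the carbon next to the methylated nitrogen.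

Counting neighbours makes the same bookkeeping plain. Each of C2, N5, C7 and C8 has two neighbours in the reactants and three in the product. N1 keeps the same two neighbours, C2 and N5. Every atom of both partners ends up in the product: no group leaves and no hydrogen moves. The product is drawn with no formal charges.

What I want from the calculation is the height of the barrier for this step.

Energies are electronic, at B3LYP-D3(BJ)/def2-SVP; the barrier is counted from the complex of the two partners; each number in a solvent rests on single points at the gas-phase geometries and is set against the gas phase; 0.5 kcal/mol or less counts as about the same. The calculation finds a barrier of 3.7 kcal/mol in the gas phase. With the conductor-like model, acetonitrile raises the barrier by 0.1 kcal/mol; toluene leaves it unchanged to the tenth of a kcal/mol: both count as about the same as in the gas phase. With SMD, acetonitrile leaves the barrier unchanged to the tenth of a kcal/mol; toluene raises it by 0.1 kcal/mol: both count as about the same as in the gas phase. The conductor-like model and SMD lie within 0.5 kcal/mol of each other in the barrier, for each solvent. By charge is meant the IAO charge. The labelled atoms as drawn are C2, N1 and N5 of the nitrile imine and C7 and C8 of the alkyne; C2-C8 and N5-C7 form at them, and C2-N1 and C8-C7 lose bond order. The labelled atoms bear about as much charge, whatever its sign, at the transition state as at the reactant end of the path. Take 100 steps computed alike whose labelled atoms bear about as much charge, signs aside, at the transition state: acetonitrile in the conductor-like model lowers the barrier in 48 of them, leaves it about the same in 35 and raises it in 17; this step is among the 35 with about the same barrier; in SMD acetonitrile leaves this step's barrier about the same.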